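Notes to self on the shift in `[H]/N=[CH:4]\[NH:9][C:5](O)=[C:6](C)C>>[H]/N=[CH:4]\[C:6](C)(C)/[C:5](O)=[N:9]/[H]`. Start with what is drawn. In the reactant `[H]/N=[CH:4]\[NH:9][C:5](O)=[C:6](C)C`, C4 is an imine carbon with one hydrogen, and it is bonded to N9. N9 carries a hydrogen and is bonded to C5. C5 bears the hydroxyl group and is double-bonded to C6, which carries two methyl groups. In the product `[H]/N=[CH:4]\[C:6](C)(C)/[C:5](O)=[N:9]/[H]`, C4 sits on C6, which has become a quaternary carbon with both methyl groups still on it. The hydroxyl group stays on C5 throughout.

So the bookkeeping is short. C6-C4 forms. N9-C4 breaks. N9-C5 rises to a double bond. C5-C6 drops to a single bond. The reacting atoms C4, N9, C5 and C6 form a ring of four atoms at the transition state.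

What would one expect without any numbers? The forecaster pictured C6 as the nucleophilic end of the unit made of N9, C5 and C6. It thought of C4 as electrophilic, since two nitrogens flank it. The forecaster reasoned that C4 has to bridge N9 and C6 across C5 at acute angles, and that the polar character of the partners would ease the cost only in part. On the sequence, the forecaster argued that C4 must come loose from N9 and slide over C5 to get within reach of C6, so it expected N9-C4 to change before C6-C4. The forecaster judged the exchange of bonds to be roughly balanced in energy, so it expected a central transition state. It also expected a single stage with one transition state.

Now along the path. Conventions once: what follows is electronic energy at B3LYP-D3(BJ)/def2-SVP in the gas phase wherever nothing else is named, with each barrier counted from the minimum at the reactant end of the path. Also, by bond order is meant the Wiberg bond order in the IAO basis, by charge the IAO charge.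

At the reactant end of the bond-changing stretch, look at the gap between C6 and C4 and at the bond from N9 to C4: 1% into the stretch of the path in which the bonds change, the electronic energy at B3LYP-D3(BJ)/def2-SVP in the gas phase stands at 18.5 kcal/mol above the minimum at the reactant end of the path; C6-C4 is 2.65 Å long (bond order 0.04), N9-C4 is 1.42 Å long (1.05).

Next thing to watch is the same pair of distances at the middle of the stretch, with the energy alongside: 50% into that stretch the energy stands at 46.0 kcal/mol; C6-C4 is 2.19 Å long (bond order 0.22), N9-C4 is 1.48 Å long (0.93).

Where is the top? In the calculation, the transition state comes at 66% of the stretch of the path in which the bonds change. Regarding that position, the blind forecast that the transition state would be central holds: judged by how far the bond changes have come, the transition state is central.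

How high is it? The path's summit corresponds to a barrier of 55.2 kcal/mol in electronic energy above the minimum at the reactant end of the path at B3LYP-D3(BJ)/def2-SVP in the gas phase. The single-point check on the same geometries comes out as a barrier of 54.4 kcal/mol in electronic energy above the minimum at the reactant end of the path at ωB97M-V/def2-TZVP//B3LYP-D3(BJ)/def2-SVP in the gas phase. For the height, the blind forecast of 38.0 kcal/mol for the barrier in electronic energy above the minimum at the reactant end of the path at B3LYP-D3(BJ)/def2-SVP in the gas phase came out 17.2 kcal/mol too low.

How many stages does the profile have? The blind forecast that the path would run in one stage holds: the path has a single stage.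

Finally the sequence of the two bonds at C4. The computed midpoints: C6-C4 is half changed at 64% of the stretch of the path in which the bonds change, and N9-C4 is half changed at 71% of that stretch. The blind forecast that N9-C4 would change before C6-C4 along the path has the numbers leaning against it: they put C6-C4 ahead, though not by enough on every measure for a firm call.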